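The groups on and beside the reacting atoms can be read off the reaction as drawn: `O=c1o[cH:9][cH:7][c:2](C(F)(F)F)[cH:1]1.CO[C:4]#[C:8]C>>CO[C:4]1=[C:8](C)[C@@H:9]2OC(=O)[C@H:1]1[C:2](C(F)(F)F)=[CH:7]2`. The step drawn here, read from left to right, is a Diels-Alder reaction of a 2-pyrone with an alkyne. The pyrone `O=c1[cH:1][c:2](C(F)(F)F)[cH:7][cH:9]o1` is a six-membered ring of five carbons and one oxygen, with a carbonyl carbon bonded to that ring oxygen. C9 stands on the ring oxygen and bears one hydrogen. C1 stands on the carbonyl carbon and also bears one hydrogen. The ring's ester linkage therefore lies between these two reacting carbons on one side, while C2 and C7 lie between them on the other. C2 carries the trifluoromethyl group and is bonded to C1, and C7 carries a hydrogen and is bonded to C9. In the Lewis structure with localised bonds, C1-C2 and C7-C9 are double and C2-C7 is single. The alkyne `C[C:8]#[C:4]OC` has a triple bond between C4 and C8, with a methoxy group on C4 and a methyl group on C8. As drawn, C4 bonds to C1 and C8 bonds to C9: C1-C4 and C9-C8 are the two bonds that form. C4-C8 drops to a double bond, C1-C2 and C7-C9 drop to single bonds, and C2-C7 rises to a double bond. The product `CO[C:4]1=[C:8](C)[C@H:9]2[CH:7]=[C:2](C(F)(F)F)[C@@H:1]1C(=O)O2` holds a new six-membered carbocycle, bridged from C1 to C9 by the ring oxygen and carbonyl carbon of the pyrone; C1 and C9 are now stereocentres, each bearing one hydrogen. Geometries from B3LYP-D3(BJ)/def2-SVP; on them electronic energies in the gas phase, barriers from the separated molecules. This step's barrier reads 27.6 kcal/mol at B3LYP/def2-SVP and 17.9 kcal/mol at B3LYP-D3(BJ)/def2-SVP, a move by -9.7 kcal/mol. In its class, 77 steps computed alike, the same change comes to -10.0 kcal/mol in the median and to between -11.0 kcal/mol and -8.9 kcal/mol in eight of ten: this step lies inside that span. In eight of ten or more of these steps the class's median, added to the barrier at B3LYP/def2-SVP, gave the barrier at B3LYP-D3(BJ)/def2-SVP to within 1.1 kcal/mol: on a next step of the class computed alike allow for that much. On this step itself 27.6 kcal/mol with the median added gives 17.6 kcal/mol, 0.3 kcal/mol from the 17.9 kcal/mol at B3LYP-D3(BJ)/def2-SVP: within that allowance; taken as it is, the barrier at B3LYP/def2-SVP misses that at B3LYP-D3(BJ)/def2-SVP by 9.7 kcal/mol; this step is itself among the 77 steps counted.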